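Notes to self on one step: `C[C:9](C)=[C:2]=O.C[Si](C)(C)[C:4]#[CH:6]>>C[Si](C)(C)[C:4]1=[CH:6][C:9](C)(C)[C:2]1=O`.

On seeing these structures, the forecaster reasoned that the central ketene carbon C2 would be electrophilic and that its exposed empty orbital would engage the alkyne. As drawn, from left to right, this step is a [2+2] cycloaddition of a ketene with an alkyne to a cyclobutenone. Partner A is `C[C:9](C)=[C:2]=O`, which bears C2 and C9, and partner B is `[CH:6]#[C:4][Si](C)(C)C`, which bears C4 and C6. On partner A, C2 carries the oxygen and C9 carries two methyl groups. On partner B, C4 carries the trimethylsilyl group and C6 carries a hydrogen. Two bonds form, C2-C4 and C9-C6. C9-C2 drops to a single bond, and the triple bond C4-C6 ends up as the double bond of the ring.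

The forecaster argued that the trimethylsilyl group would stabilise positive charge on C6 as soon as C2 attached to C4. It concluded that C2-C4 should be the short bond at the transition state. The closure at C9 was expected to come later, after the partners had twisted into a crossed arrangement. The two methyl groups on C9 were thought to keep the C9-C6 contact distant at that point. The forecaster judged that an alkyne would be a poorer partner than an alkene because the triple bond would be stiffer and less polarisable. It expected the barrier to be higher than for a comparable alkene and to stay beneath what a fully synchronous closure would demand. The forecaster concluded that one forming bond would be ahead of the other and that both frameworks would be partly deformed. It expected a central transition state overall.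

Now the calculation, with the geometry of the saddle point up front. Next to C2-C4 at 1.50 Å at the product end of the path, the optimised structure has C2-C4 at 1.67 Å at the transition state. The forecast of 1.90 Å for C2-C4 is 0.23 Å longer than the calculated value. The other new bond has C9-C6 at 1.54 Å at the product end of the path, and the saddle point puts it at C9-C6 at 2.59 Å at the transition state. The forecast of 2.75 Å for C9-C6 is 0.16 Å longer than the calculated value.

How far have the bonds come? By bond order is meant the Wiberg bond order in the IAO basis, by charge the IAO charge, at B3LYP-D3(BJ)/def2-SVP. The two forming bonds carry a bond order of 0.65 for C2-C4 at the transition state and a bond order of 0.25 for C9-C6. Within the partners themselves the structure keeps a bond order of 1.37 for C9-C2 and a bond order of 2.22 for C4-C6. C2-C4 has made 64% of its change in bond order, and C9-C6 has made 25% of its change in bond order. On average the two forming bonds stand at 45% of their change in bond order, with a synchronicity of 0.57 at the transition state. The blind forecast that the transition state would be central holds: the transition state is central.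

On charge, partner B has given up 0.21 e of charge at the transition state, and partner A has taken up 0.21 e of charge at the transition state.

Then the energy of reaching this structure. Barriers are counted from the complex of the two partners; unless something else is named they are given in electronic energy, in the gas phase, at ωB97M-V/def2-TZVP//B3LYP-D3(BJ)/def2-SVP. Deforming each partner has its own price: the electronic distortion energy of partner B at B3LYP-D3(BJ)/def2-SVP in the gas phase, 6.6 kcal/mol, is smaller than that of partner A, 35.7 kcal/mol. The 35.7 kcal/mol of electronic energy to distort partner A, the 6.6 kcal/mol of electronic energy to distort partner B and the electronic interaction energy of -21.5 kcal/mol between them add up to the barrier of 20.8 kcal/mol in electronic energy above the separated molecules at B3LYP-D3(BJ)/def2-SVP in the gas phase. Across the whole step the calculation has a -33.1 kcal/mol reaction energy in electronic energy between the minima at the two ends of the path at ωB97M-V/def2-TZVP//B3LYP-D3(BJ)/def2-SVP in the gas phase. Counted from the complex, the climb comes out as a barrier of 31.6 kcal/mol in electronic energy above the complex of the two partners at ωB97M-V/def2-TZVP//B3LYP-D3(BJ)/def2-SVP in the gas phase. The blind forecast of 27.0 kcal/mol for the barrier in electronic energy above the complex of the two partners at ωB97M-V/def2-TZVP//B3LYP-D3(BJ)/def2-SVP in the gas phase lies 4.6 kcal/mol under the calculated value.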